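Which bonds are made and broken in `C[S@@:9](=[O:3])[C:8](C)(C)[CH2:7]C1CC1>>C[S:9][OH:3].C[C:8](C)=[CH:7]C1CC1`?

The step drawn here, read from left to right, is a sulfoxide syn elimination.

H7-O3 forms, H7-C7 and C8-S9 break, and C7-C8 rises to a double bond. The reactant `C[S@@:9](=[O:3])[C:8](C)(C)[CH2:7]C1CC1` is a sulfoxide in which S9, a stereocentre as drawn, bears a methyl group, the oxygen O3 and the carbon C8. C8 carries two methyl groups as well as S9 and C7. C7 is a methylene carbon that bears H7, another hydrogen and a cyclopropyl group. Read along the bonds, the reacting atoms form the chain H7, C7, C8, S9, O3. One molecule stands on the left of the arrow and two stand on the right. In the product `C[S:9][OH:3]`, S9 is bound to its methyl group and to O3, and O3 carries the former H7; the bond between sulfur and oxygen is drawn double in the reactant and single in this product. The other product, `CC(C)=CC1CC1`, is an alkene with two methyl groups on one end of the double bond, and a cyclopropyl group and one hydrogen on the other.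

A barrier is counted from the reactant at its lowest located minimum; a solvent model enters by single points alone, on the geometries optimised in the gas phase; the barriers told here are electronic energies, all at B3LYP-D3(BJ)/def2-SVP. This step's barrier is 24.5 kcal/mol in a conductor-like polarizable continuum model of acetonitrile and 23.6 kcal/mol in the SMD (solvation model based on density) continuum model of acetonitrile; the shift with the change of model is -0.9 kcal/mol. Taking the 117 counted steps of the class together, the median shift of the barrier is -0.7 kcal/mol; eight of ten lie between -1.0 kcal/mol and -0.4 kcal/mol; this step belongs to those counted and lies within that span. Should a further step of the class come up, to get the barrier in the SMD model of acetonitrile, take 0.7 kcal/mol off the one in the conductor-like model of acetonitrile, plus or minus 0.3 kcal/mol, the farthest that the span runs from its median; what the margin covers is the shift's spread among the counted steps, not a model's error. Taking this step as the case, 24.5 kcal/mol less 0.7 kcal/mol is 23.8 kcal/mol, and the calculation in the SMD model of acetonitrile has 23.6 kcal/mol; the gap, 0.2 kcal/mol, lies inside the margin; had nothing been taken off, 0.9 kcal/mol would lie between the two. On the same geometries the more reliable ωB97M-V/def2-TZVP puts this step's gas-phase barrier 12.9 kcal/mol higher than B3LYP-D3(BJ)/def2-SVP does.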